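Bonds to make and break, read from `CO/[CH:2]=[CH:9]/[N:3]=[CH2:5]>>CO[C@@H:2]1[N+:3](=[CH2:5])[CH-:9]1`: C2-N3 forms, C2-C9 drops to a single bond. What changes in this step is this: a carbon-nitrogen bond forms and a carbon-carbon double bond becomes a single bond; the class of this step holds steps that start from one molecule, taken from a public data set and computed anew, that share one pattern of such changes with it. The sorting looks at the changing bonds and at which of them share an atom, at nothing beyond in the molecule; the members hold up to 10 non-hydrogen atoms. The reactant is an open chain of six non-hydrogen atoms: a methyl group on oxygen, then C2, C9, N3 and the methylene end C5. The methoxy group stands on C2. C2 and C9 each carry one hydrogen, and their double bond is drawn trans, with the methoxy oxygen and N3 on opposite sides. N3 holds a single bond to C9 and a double bond to C5, and it carries no formal charge. C2 and N3 are both attached to C9, so the new bond closes a ring within the one molecule. That ring is three-membered, made of C2, C9 and N3. In the product C2 bears the methoxy group and its hydrogen beside its two ring bonds, and it is a stereocentre as drawn. N3 now bears a formal positive charge and a double bond out of the ring to C5. C9 bears a formal negative charge and its one hydrogen. The two charges cancel, and the product is drawn as a neutral molecule. Both barriers count from the minimum at the reactant end of the path, at B3LYP-D3(BJ)/def2-SVP in the gas phase, with geometries and harmonic frequencies of that level; in this class one molecule passes through the saddle point. At absolute zero the vibrations still hold energy, the zero-point energy; its change up to the saddle point corrects the electronic barrier. With zero-point energy the barrier of this step reads 54.9 kcal/mol, in electronic energy 56.4 kcal/mol: they differ by the correction, -1.5 kcal/mol. In the 77 steps counted for this class the median correction is -2.0 kcal/mol, four in five from -2.7 kcal/mol to -1.3 kcal/mol; this step's correction lies inside that range. A margin of 0.7 kcal/mol around the electronic barrier less 2.0 kcal/mol took in at least four in five of these steps: keep it for a further step. For this step the median correction gives 54.4 kcal/mol, the computed barrier 54.9 kcal/mol: a gap of 0.5 kcal/mol, inside the margin.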